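`[CH:3]#[N+:9][CH2-:5].Fc1c(F)c(F)c([C:8]#[CH:6])c(F)c1F`

Bonds C3-C8 and C5-C6 have to be made, and none has to be broken, in `[CH:3]#[N+:9][CH2-:5].Fc1c(F)c(F)c([C:8]#[CH:6])c(F)c1F>>Fc1c(F)c(F)c([C:8]2=[CH:6][CH2:5][N:9]=[CH:3]2)c(F)c1F`. As drawn, from left to right, this step is a 1,3-dipolar cycloaddition of a nitrile ylide to an alkyne. The nitrile ylide `[CH:3]#[N+:9][CH2-:5]` is a chain of three heavy atoms: C3, N9 and C5. C3 carries one hydrogen and is joined to N9 by a triple bond. N9 bears a formal positive charge and has a single bond to C5, and C5 carries two hydrogens and the formal negative charge. The alkyne `Fc1c(F)c(F)c([C:8]#[CH:6])c(F)c1F` has its triple bond between C8 and C6. C6 is the terminal carbon and carries one hydrogen. C8 carries a pentafluorophenyl group, a benzene ring with a fluorine atom on each of its five remaining ring carbons. The two carbon ends of the ylide are the atoms that meet the alkyne: C3 bonds to C8, the carbon with the fluorinated ring, and C5 bonds to C6, the carbon with the hydrogen. The product `Fc1c(F)c(F)c([C:8]2=[CH:6][CH2:5][N:9]=[CH:3]2)c(F)c1F` contains a new five-membered ring of C3, N9, C5, C6 and C8, and it has no formal charges. C8-C6 is a double bond in this ring, and the carbon-nitrogen triple bond has become a double bond. C5 is now a methylene carbon between N9 and C6. On geometries from B3LYP-D3(BJ)/def2-SVP throughout: electronic energies in the gas phase, with barriers from the separated molecules. This step's barrier reads 9.7 kcal/mol at B3LYP/def2-SVP and 4.2 kcal/mol at B3LYP-D3(BJ)/def2-SVP, a move by -5.5 kcal/mol. In its class, 143 steps computed alike, the same change comes to -6.3 kcal/mol in the median and to between -9.1 kcal/mol and -5.2 kcal/mol in eight of ten: this step lies inside that span. The barrier at B3LYP-D3(BJ)/def2-SVP of a next step computed alike is estimated by its barrier at B3LYP/def2-SVP with the class's median added, give or take 2.8 kcal/mol: in the class itself that held for eight of ten or more of the steps. This step's own barriers, 9.7 kcal/mol at B3LYP/def2-SVP and 4.2 kcal/mol at B3LYP-D3(BJ)/def2-SVP, differ by 5.5 kcal/mol; the sum with the median, 3.4 kcal/mol, is 0.8 kcal/mol off, within the allowance. This step is one of the 143 steps counted.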